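In `C=[C:7](C)/[C:4](=[C:9](/N)O)[NH2:8]>>C=[C:7](C)[C:9](N)(O)[C-:4]=[NH2+:8]`, C9-C7 has to form and C4-C7 has to break.

Sorted by what happens to the bonds, this step stands with steps that start from one molecule, from a public data set, recomputed at one level, in which likewise a carbon-carbon bond forms, a carbon-carbon bond breaks, a carbon-nitrogen single bond becomes a double bond and a carbon-carbon double bond becomes a single bond. The class takes in which changing bonds share an atom and leaves out all else in a structure; in size the members go up to 10 non-hydrogen atoms.

What is the reactant? It is a single open-chain diene with a backbone of four carbons: a terminal methylene carbon, C7, C4 and C9, with a double bond at each end of that backbone. C7 carries a methyl group. C4 carries the amino nitrogen N8 and no hydrogen. C9 carries a second amino group and a hydroxyl group. The drawing of the reactant shows no formal charges.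

Which atoms are involved? Four carry labels, and C4 is bonded to each of the other three: C7, C9 and N8.

What else changes among them? C4-N8 rises to a double bond, and C9-C4 drops to a single bond.

What is new in the product? C9 is now a saturated carbon with C7 as a substituent, along with its amino group and its hydroxyl group. C4 bears only C9 and N8, and it has a negative formal charge. N8, with its two hydrogens, has a positive formal charge.

What shape do the reacting atoms take at the saddle point? Three of the four labelled atoms, C4, C7 and C9, form a ring there, and N8 lies outside it.

B3LYP-D3(BJ)/def2-SVP, gas phase, for energies, geometries and harmonic frequencies alike; in this class one molecule passes through the saddle point, and both barriers count from the minimum at the reactant end of the path. At absolute zero the vibrations still hold energy, the zero-point energy; its change up to the saddle point corrects the electronic barrier. For this step the calculation gives 64.5 kcal/mol in electronic energy and 62.2 kcal/mol with zero-point energy: its correction is -2.3 kcal/mol. Over 110 counted steps of the class: a median correction of -2.0 kcal/mol, -2.6 kcal/mol to -1.6 kcal/mol for four in five; this step's correction lies inside that range. The rule to carry over: electronic barrier less 2.0 kcal/mol gives the barrier with zero-point energy, within 0.6 kcal/mol for at least four in five counted steps. Checked on this step itself: 62.5 kcal/mol from the rule, 62.2 kcal/mol from the calculation, a distance of 0.3 kcal/mol, inside the margin.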